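How far apart do two kinds of calculation put the barrier of `CC(C)(C)C[C@@:8]1([Cl:7])[N:6]=[N:1]1>>CC(C)(C)C[C:8][Cl:7].[N:6]#[N:1]`, and what do I allow for on a next step of this kind?

The step drawn here, read from left to right, is a loss of dinitrogen from a diazirine to a carbene.

Two bonds have to break, C8-N6 and C8-N1, and no bond forms between atoms that start apart. Both of those bonds belong to the same carbon, C8, and they are the two ring bonds that tie it to the nitrogens. Let us read the reactant `CC(C)(C)C[C@@:8]1([Cl:7])[N:6]=[N:1]1` atom by atom. Its ring has three members: C8, N6 and N1. N6 and N1 are joined to each other by a double bond, and each carries nothing beyond its two ring neighbours. C8 has four bonds: two to the ring nitrogens, one to Cl7, and one to a methylene carbon outside the ring. That methylene carbon carries a tert-butyl group, whose central carbon bears three methyl groups. None of the atoms of this chain has a label, and none of its bonds is among those that change. Hydrogen atoms stand on the methylene carbon and on the methyl groups; C8, N6 and N1 carry none. C8-Cl7 is drawn as a single bond on both sides of the arrow.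

The two nitrogens leave as one molecule, `[N:6]#[N:1]`, in which N6-N1 is drawn as a triple bond. What remains is `CC(C)(C)C[C:8][Cl:7]`, with the ring gone: C8 now bears two substituents, Cl7 and the methylene carbon.

Gas phase, electronic energies, barriers from the reactant at its lowest located minimum; the geometries come from B3LYP-D3(BJ)/def2-SVP.

From B3LYP-D3(BJ)/def2-SVP to ωB97M-V/def2-TZVP this step's barrier goes from 35.2 kcal/mol to 35.0 kcal/mol: by -0.2 kcal/mol.

For that change the class's median is +1.5 kcal/mol over 53 steps computed alike; eight of ten lie between -0.2 kcal/mol and +2.6 kcal/mol; this step lies at the lower edge of that span.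

For a next step of this class computed alike: add the class's median to the barrier at B3LYP-D3(BJ)/def2-SVP and allow for 1.7 kcal/mol: in eight of ten or more of these steps the sum lay that near the barrier at ωB97M-V/def2-TZVP.

For this step the sum is 36.7 kcal/mol and the barrier at ωB97M-V/def2-TZVP 35.0 kcal/mol: 1.7 kcal/mol apart, within the allowance; taken as it is, the barrier at B3LYP-D3(BJ)/def2-SVP misses that at ωB97M-V/def2-TZVP by 0.2 kcal/mol; this step is itself among the 53 steps counted.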